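`[H]/[N:2]=[C:9](/N)[CH:8]=[O:1]`

Watch C8-N2, C9-O1, C8-O1 and C9-N2 in the reaction as drawn: `[H]/[N:2]=[C:9](/N)[CH:8]=[O:1]>>N[C:9]12[O:1][CH:8]1[NH:2]2`. What changes in this step is this: a carbon-nitrogen bond forms, a carbon-oxygen bond forms, a carbon-nitrogen double bond becomes a single bond and a carbon-oxygen double bond becomes a single bond; the class of this step holds steps that start from one molecule, taken from two public data sets and computed anew, that share one pattern of such changes with it. In the steps of one class the same bonds change and the same ones share an atom; the members have at most 8 non-hydrogen atoms.

What are you looking at on the left? It is one small open-chain molecule, built on two carbons joined by a single bond. C8 is an aldehyde carbon: it bears one hydrogen and a double bond to O1. C9 is its neighbour: it bears an amino group and a double bond to N2, and N2 carries one hydrogen. There are no charges anywhere in the drawing, and one molecule goes in and one comes out.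

Where do the new bonds go? Each heteroatom reaches across to the other carbon: C8-N2 forms and C9-O1 forms. What becomes of the two double bonds? C8-O1 drops to a single bond, and C9-N2 drops to a single bond. What do the reacting atoms make at the saddle point? They form a ring of four atoms.

And the product? Two three-membered rings are new, sharing the carbon-carbon bond, one closed through O1 and the other through N2. C9 now bears the amino group, and C8 its hydrogen.

On geometries from B3LYP-D3(BJ)/def2-SVP throughout: electronic energies in the gas phase, with barriers from the minimum at the reactant end of the path. This step's barrier is 86.7 kcal/mol at B3LYP/def2-SVP and 87.5 kcal/mol at B3LYP-D3(BJ)/def2-SVP: it moves by +0.8 kcal/mol. For that change the class's median is -0.1 kcal/mol over 36 steps computed alike; eight of ten lie between -0.9 kcal/mol and +0.3 kcal/mol; this step lies over the upper end of that span. The class's median move is small, -0.1 kcal/mol, so it is the allowance that counts; for a next step of this class computed alike, add the class's median to its barrier at B3LYP/def2-SVP and allow 0.8 kcal/mol either way for the barrier at B3LYP-D3(BJ)/def2-SVP: in the class itself that held for eight of ten or more of the steps. This step's own barriers, 86.7 kcal/mol at B3LYP/def2-SVP and 87.5 kcal/mol at B3LYP-D3(BJ)/def2-SVP, differ by 0.8 kcal/mol; with the median added the sum reads 86.6 kcal/mol and misses by 0.9 kcal/mol: outside the allowance; for this one step adding the median widens the miss. The 36 steps counted include this step.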